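`[Rh+2:1]<-1<-2<-3<-4(<-[c]5([c]1(C)[c]2([c]4(C)[c-]35C)C)C)([O:3]C(=[O:2])C(C)(C)C)<-[n:5]1ccccc1-c1[cH:6]c2c(cc1)ccc(=O)o2>>[Rh+2:1]<-1<-2<-3<-4<-5(<-[c]6([c]1(C)[c]2(C)[c-]4(C)[c]63C)C)(<-[O:3]=C([OH:2])C(C)(C)C)[c:6]1c2c(ccc1-c1cccc[n:5]15)ccc(=O)o2` Start at the far end, at the carbonyl of the coumarin, and walk through its ring oxygen into the fused benzene ring, where C6 carries H6. The neighbouring carbon holds the pyridine, and you follow it to N5, which sits on the metal. What else does the metal hold? At the start Rh1 bears pentamethylcyclopentadienyl and pivalate. The pivalate hangs on by O3, and O2 stands free beside H6. It is not drawn, but at the start C6 is in contact with Rh1. The step is a metalation of an aromatic carbon by rhodium, with the proton passed to a bound carboxylate. By the drawing, Rh1-C6 and H6-O2 form, and C6-H6 breaks. This is a single step of the cycle, from a complex treated as already formed. Opening the carboxylate chelate comes before this step and is not in the barrier. The structures and energies are those of the neural network potential OrbMol v2. The system is a singly charged cation, computed without a counterion.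

The forecaster saw the drawing, the type of step and a note on the start, and no number. It took the metal for a cationic, electron-poor centre, with O2 free, basic and pointing toward H6, and it reasoned that the contact at C6 made the start a pre-organised, agostic-like complex in which rotating the aryl ring and slipping the carboxylate were largely paid for, which promised a small barrier. It judged that the alkyl groups of the pivalate made O2 a little more basic than in an acetate, and that the coumarin ring oxygen beside C6 acidified H6 and strengthened the new metal-aryl bond, though the crowded position and the strain of the new metallacycle took some of that back. For the end it pictured pivalic acid held through its carbonyl O3, and it weighed a strong metal-aryl bond and a strong oxygen-hydrogen bond against the lost metal-carboxylate and carbon-hydrogen bonds, a neutral acid being a weaker ligand than an anion, which pointed to a mildly downhill step. It placed the saddle fairly central but somewhat early for the proton, with the metal already slightly beyond a normal bond from C6 and C6-H6 clearly stretched.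

OrbMol v2 aims to copy ωB97M-V/def2-TZVPD; a small network trained at that level on like steps corrected the electronic energies. Zero-point energy is left out of the electronic energies, and a hydrogen moves in this step. Barriers count from the starting form, as gas-phase electronic energy. The calculation shows a barrier that comes to 4.1 kcal/mol. The barrier comes from one starting conformer. On the barrier the forecaster said 7.0 kcal/mol, which is 2.9 kcal/mol too high. The step ends 13.9 kcal/mol below its start. That leaves 18.0 kcal/mol for the reverse step. The guess for end minus start, -6.0 kcal/mol, came out 7.9 kcal/mol too high. Where has the metal got to? At the saddle point Rh1-C6 comes to 2.22 Å; it is 2.60 Å at the start and 2.04 Å at the end. The guess for Rh1-C6 at the saddle, 2.21 Å, lay 0.01 Å too short. And what of H6? At the start C6-H6 is 1.10 Å, at the saddle point 1.28 Å. The guess of 1.34 Å for C6-H6 at the saddle turned out 0.06 Å too long. At the saddle point H6-O2 is 1.38 Å, at the end 0.98 Å. The angle C6-H6-O2 is 165° at the saddle point. At the saddle point Rh1-N5 is 2.12 Å; it is 2.12 Å at the start and 2.11 Å at the end. Rh1-O3 is 2.03 Å at the start, 2.09 Å at the saddle point and 2.17 Å at the end. At the saddle point the angle N5-Rh1-C6 is 76°, at the end 78°.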